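Trust nothing until the atoms have been read. Two bonds have to break in `CC(=O)N[C@]1(C)C[C@H:8]2[CH:6]=[N:1][C@:9]1(C)[N:5]=[N:7]2>>CC(=O)N[C@]1(C)C[CH:8]=[CH:6][N:1]=[C:9]1C.[N:7]#[N:5]`: C9-N5 and N7-C8. Between atoms that stood apart in the reactant, no bond is drawn as forming; whatever is made here is made from bonds already present.

Check that against the drawing. C8 carries one hydrogen and C9 carries a methyl group, and these two atoms are the bridgeheads of the bicyclic skeleton. Three bridges join them. One runs through N5 and N7, which share a double bond. A second runs through C6 and N1, which also share a double bond. The third runs through a methylene group on C8 and a quaternary carbon on C9, and that carbon bears a methyl group and an acetamido group. Any two bridges with the bridgeheads make a ring of six atoms. Cut C9-N5 and N7-C8, and the bridge through N5 and N7 leaves the skeleton. The six-membered ring that stays holds C8, C6, N1 and C9. In that ring C8-C6 rises to a double bond, C9-N1 rises to a double bond, and C6-N1 drops to a single bond. N5-N7 ends as the triple bond of dinitrogen. As drawn, from left to right, this step is a retro-Diels-Alder loss of dinitrogen from the bicyclic adduct of an azine and an alkene.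

Numbers now, and their terms. The level is B3LYP-D3(BJ)/def2-SVP in the gas phase and the energies are given in electronic energy, unless something else is named; a barrier is counted from the minimum at the reactant end of the path. Bond orders are Wiberg bond orders in the IAO basis.

How long are C9-N5 and N7-C8 at the start of the stretch in question? 2% into the stretch of the path in which the bonds change, the electronic energy at B3LYP-D3(BJ)/def2-SVP in the gas phase stands at 1.4 kcal/mol above the minimum at the reactant end of the path; C9-N5 is 1.59 Å long (bond order 0.85), N7-C8 is 1.57 Å long (0.88).

A sceptic asks next for the saddle point itself. Where does the transition state lie? The transition state comes at 26% of the stretch of the path in which the bonds change.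

How high is that saddle point? The climb comes out as a 7.1 kcal/mol barrier in electronic energy above the minimum at the reactant end of the path at B3LYP-D3(BJ)/def2-SVP in the gas phase. Beside that number stands a 10.6 kcal/mol barrier in electronic energy above the minimum at the reactant end of the path at ωB97M-V/def2-TZVP//B3LYP-D3(BJ)/def2-SVP in the gas phase.

Now the two breaking bonds again. Does C9-N5 go while N7-C8 stays, does the reverse happen, or do the two go at once? Along the path N7-C8 and C9-N5 change together.

And at the transition state, does either of C9-N5 and N7-C8 run ahead? At the transition state, N7-C8 and C9-N5 are about equally far along.

How much of their change in bond order have those two bonds made at that point? The two breaking bonds have made 38% of their change in bond order at the transition state, on average: by that measure (under 40% early, over 60% late) it is early; where it lies on the way, in per cent of the stretch, is another measure.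

How long are C9-N5 and N7-C8 beyond the saddle point? 74% into the stretch of the path in which the bonds change, the electronic energy at B3LYP-D3(BJ)/def2-SVP in the gas phase stands at 13.3 kcal/mol below the minimum at the reactant end of the path; C9-N5 is 2.27 Å long (bond order 0.11), N7-C8 is 2.34 Å long (0.10). The point at 74% of that stretch is not the path's end: its energy stands 20.6 kcal/mol above the minimum at the product end of the path. The calculation gives a -33.9 kcal/mol reaction energy in electronic energy between the minima at the two ends of the path at B3LYP-D3(BJ)/def2-SVP in the gas phase.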